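`N#C[C:3]1=[C:8](C#N)[C@@H:2]2[CH2:1][CH2:11][C@H:6]1[CH:5]=[C:10]2OC(F)(F)F`

The bonds to be broken are C2-C1 and C6-C11, in `N#C[C:3]1=[C:8](C#N)[C@@H:2]2[CH2:1][CH2:11][C@H:6]1[CH:5]=[C:10]2OC(F)(F)F>>N#C[c:3]1[c:8](C#N)[cH:2][c:10](OC(F)(F)F)[cH:5][cH:6]1.[CH2:1]=[CH2:11]`.

The step drawn here, read from left to right, is a retro-Diels-Alder loss of an alkene from a bicyclooctadiene to an arene.

What is the molecule on the left? It is one bicyclic compound with two bridgehead carbons, C2 and C6, joined by three bridges of two carbons each. One bridge is the double bond C8-C3, another is the double bond C5-C10, and the third is the saturated pair C1-C11. Any two of the bridges make a six-membered ring.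

What stands on the right? There are two molecules: the arene `N#C[c:3]1[cH:6][cH:5][c:10](OC(F)(F)F)[cH:2][c:8]1C#N` and ethene `[CH2:1]=[CH2:11]`. The benzene ring of the arene is made of C2, C8, C3, C6, C5 and C10. The ethene is made of C1 and C11.

Which bonds are new? No pair of atoms is bonded on the right that is unbonded on the left. C1-C11 rises to a double bond. C2-C8, C2-C10, C3-C6 and C6-C5, drawn single on the left, gain double-bond character as bonds of the benzene ring. C8-C3 and C5-C10, drawn double on the left, are bonds of that ring on the right.

What sits at the reacting atoms? C2 and C6 each carry one hydrogen, and C1 and C11 are methylene carbons. C8 and C3 each carry a cyano group. C10 carries the trifluoromethoxy group through its oxygen, and C5 carries one hydrogen. C8 and C10 are both bonded to C2, and C3 and C5 are both bonded to C6.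

Each reaction energy is taken between the separate, relaxed molecules of the two sides; both levels are run on one set of geometries, from B3LYP-D3(BJ)/def2-SVP; all energies are electronic energies in the gas phase.

This step's reaction energy is 4.7 kcal/mol at B3LYP-D3(BJ)/def2-SVP and -1.5 kcal/mol at B3LYP-D3(BJ)/def2-TZVP; the shift is -6.2 kcal/mol; the two levels give the reaction energy opposite signs.

Over 149 counted steps of this class, the shift has a median of -6.1 kcal/mol, eight of ten from -6.6 kcal/mol to -5.8 kcal/mol; this step is among those counted and lies inside that span.

Given a further step of the class, the estimate of the reaction energy at B3LYP-D3(BJ)/def2-TZVP is the value at B3LYP-D3(BJ)/def2-SVP less 6.1 kcal/mol, allowing 0.5 kcal/mol (how far the span above reaches from its median); what the margin covers is the shift's spread among the counted steps, not the error of either level.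

This step by the rule: 4.7 kcal/mol less 6.1 kcal/mol comes to -1.4 kcal/mol; the value computed at B3LYP-D3(BJ)/def2-TZVP is -1.5 kcal/mol, 0.1 kcal/mol away, inside the margin. On the same geometries the more reliable ωB97M-V/def2-TZVP gives this step a reaction energy of +7.4 kcal/mol. In electronic energy the step is therefore uphill, not downhill.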